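The groups beside each moving bond come first, in case A, `[F:3][c:11]1[c:7]([cH:6]c(cc1)F)-[n:9]1[c:2]([nH]n[c:1]1-[c:10]1[cH:4]ccc(Cl)c1)=[S:5]`, and in case B, `c12n([c:15](-[c:21]3[cH:16]cc(=O)n(-c4c(cccc4Cl)Cl)n3)[c:17]([n:18]1)-[c:20]1[c:12]([F:14])cc(c[cH:19]1)F)cccc2`. Behind both energies and geometries stands the neural network potential OrbMol v2. Of the four atoms beside the axis of case A, C2 bears a sulfur substituent, C1 bears an aryl ring, C6 bears a hydrogen and C11 bears a fluorine. Around C17-C20 of case B, N18 is bare, C15 bears an aryl ring, C19 bears a hydrogen and C12 bears a fluorine. Both axes join a five-membered ring to a benzene ring that holds fluorine atoms. The differences start at the axis itself: N9 is a ring nitrogen bonded to C1 and C2, whereas C17 is a ring carbon bonded to C15 and N18. The five-membered ring of case A stands alone and holds three nitrogens, whereas that of case B shares an edge with a six-membered ring. The group on C1 is a chlorophenyl ring, and the group on C15 is a six-membered ring with two adjacent nitrogens and a carbonyl, bearing a dichlorophenyl ring in turn. The step, each time, is a turn about the bond between two aromatic rings, through the plane. Which atoms meet on the way through in case A? In the flat form of case A C1 lines up with C6, and C2 with C11. The twist about N9-C7 of case A goes from about 75° in the first minimum to 8° at the saddle point and to about 75° in the second minimum. The torsion C1-N9-C7-C11 of case A measures 171° in the transition structure. Where C1 of case A passes C6, C10···H6 closes to 2.16 Å in the transition structure; at the transition state, where C2 of case A meets C11, S5···F3 is down to 2.75 Å. N9-C7 of case A moves from 1.42 Å through 1.44 Å in the transition state to 1.42 Å. C1-C10 of case A turns as well on the way. The carbon axis of the other drawing goes through the same sequence of steps. At the transition state C15 of case B faces C19 and N18 faces C12. The angle between the two ring planes of case B goes from about 55° in the first minimum to 11° in the transition state and to about 60° in the second minimum. The dihedral angle C15-C17-C20-C12 of case B measures 167° in the transition state. At the saddle point, where C15 of case B meets C19, C21···H19 is down to 2.42 Å; at the saddle point, where N18 of case B meets C12, N18···F14 is down to 2.67 Å. The angle N18-C17-C20 of case B goes from 122° in the first minimum to 122° at the saddle and to 123° in the second minimum. A turn about C21-C15 of case B comes with the motion. The energies of both paths come next. Counting starts at the starting minimum, with gas-phase electronic energy. The turn in the first drawing takes a climb of 24.7 kcal/mol to the saddle point for case A, and the turn in the second takes a climb of 6.3 kcal/mol to the saddle point for case B. A single starting conformer stands behind each barrier. End minus start of case A is 0.2 kcal/mol, too little to call one the lower. The end of case B lies 3.3 kcal/mol above the start, and the tally for that molecule includes 3.0 kcal/mol for the reverse step of case B. The potential imitates ωB97M-V with def2-TZVPD. Both paths were treated by this one route from start to end. The barrier of case A is 18.4 kcal/mol higher than that of case B. The two drawings part ways at the axis atom, in the flanking groups and in the rings further out. These are different molecules, so a gap in barrier need not come from the axis alone. Each path runs from the drawn form over a single saddle point to its turned partner. Each molecule has a single located transition state here, and more may exist.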